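Here is our step for today, and keep your eye on the labels: `N1(Cc2ccccc2)CCN(CC1)C(=O)Cc1cc[c:3]([cH:8][cH:6]1)OC(Nc1c(C)cccc1)=O.[C:9](F)(F)F>>N(c1c(C)cccc1)C(O[C:3]1C=CC(=[CH:6][C@@H:8]1[C:9](F)(F)F)CC(=O)N1CCN(CC1)Cc1ccccc1)=O`

What came to the forecaster's mind first, with only these structures in hand? The forecaster thought of the trifluoromethyl radical as strongly electrophilic and highly reactive. It expected that radical to attack the ring of the substrate and to leave a cyclohexadienyl radical behind. Where would the unpaired electron go? The forecaster reasoned that the spin would sit on the oxygen-bearing carbon and, mistakenly, on the carbon with the alkyl substituent, which is meta to the site of attack, whereas the spin spreads over the ortho and para positions. On that mistaken premise, both should give some stabilisation. The carbamate oxygen should be a weaker donor than a free ether oxygen, and the forecaster argued that it should still support a polar transition state.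

Now, how high would you set the barrier? The forecaster judged the addition clearly exothermic, with an early transition state. It expected the electronic part of the barrier to resemble that for addition to a simple electron-rich benzene ring. Joining two molecules into one should cost translational and rotational entropy. Soft modes gained between the small radical and the large flexible substrate should offset some of that cost. The forecaster concluded that entropy would dominate the free energy barrier. And the forming bond? An early transition state would leave C8-C9 long and far from its final length.

Now read the drawing with me. C8 is a ring carbon between C3, which carries the carbamate oxygen, and C6. C9 is the carbon of the trifluoromethyl radical, and C8-C9 forms. In the product C3-C8 and C8-C6 drop to single bonds, and C3 carries the unpaired electron.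

The drawing shows an addition of a small carbon radical to a ring carbon of a six-membered aromatic ring.

Before any energy, note that barriers start from the separate molecules, as gas-phase free energy (1 atm, 298 K, low modes treated after Grimme).

The source of both energies and geometries is OrbMol v2, which is a neural network potential.

What separates the two sides of the step? You get a reaction energy that comes to -11.8 kcal/mol between the isolated, relaxed molecules of the two sides. And how high is the climb? The calculation yields a 14.2 kcal/mol barrier for this addition. The blind guess of 11.5 kcal/mol for the barrier was 2.7 kcal/mol too low. The barrier comes from a single starting conformer.

Now the ring bonds at C8. The reactant has C3-C8 of length 1.38 Å at the reactant end of the path and a C8-C6 distance of 1.38 Å at the path's start. At the transition state you see a C3-C8 distance of 1.41 Å at the transition state and a C8-C6 distance of 1.41 Å in the transition structure. The product has C3-C8 at 1.50 Å in the path's last minimum and a C8-C6 distance of 1.50 Å at the product end.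

What about the forming bond? The product holds a C8-C9 distance of 1.53 Å at the path's end. The optimised transition state shows C8-C9 of length 2.19 Å at the saddle point. The forecast of 2.30 Å for C8-C9 lay 0.11 Å too long. The potential was trained to match ωB97M-V with def2-TZVPD. A fit to DFT on similar steps raised the energy of the separated reactants by four tenths of a kcal/mol.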